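`[N+](=O)([O-])c1c[c:7]([c:2]([cH:9]c1OC)-[c:8]1[c:3](C=[O:6])n2ccccc2[n:4]1)[O:5]C`

Look first at the bond C2-C8, the part that moves: it joins a benzene ring to the five-membered ring of a fused bicycle, `[N+](=O)([O-])c1c[c:7]([c:2]([cH:9]c1OC)-[c:8]1[c:3](C=[O:6])n2ccccc2[n:4]1)[O:5]C`. The motion is the passage of two linked aromatic rings through one plane. That benzene ring also carries a nitro group and a further methoxy group, and the five-membered ring shares an edge with a six-membered ring. Which atoms flank the bond? Of the four atoms beside the axis, C3 bears an acyl carbon, N4 is bare, C7 bears a methoxy group and C9 bears a hydrogen. The structures and energies are those of OrbMol v2, which is a neural network potential. Which edges meet in the passage followed here? In the flat form C7 lines up with N4, and C9 with C3. The passage with C7 facing C3 was not computed.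

The forecaster saw a crowded and an open flank on each side of the bond. This flat form avoided the worst meeting, methoxy against formyl, yet it still carried costs: the lone pairs on O5 and N4 repelled each other, and H9 crowded the formyl carbon. The formyl group was taken to stay in the plane of its ring, with O6 probably turned toward the pyridine-side hydrogen, leaving its own hydrogen facing the benzene ring. That contact was judged moderate, like a biaryl with a single substituent on each side of the bond, and softened by the way a five-membered ring splays its substituents apart. Conjugation between the rings, helped a little by the formyl acceptor, pulled toward flatness, but the forecaster judged that crowding won and the minimum stayed clearly twisted. Reaching the flat form gave up the relief of twisting while gaining conjugation, and the formyl group could bend a little to help. The forecaster therefore settled on a modest barrier, well below what the methoxy-against-formyl flat form would have cost.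

What did the calculation find? The twist of one ring against the other moves from about 50° through 0° at the top of the barrier to about 50°. The forecast of 41° for the twist at the start was about 9° too narrow. The dihedral angle C7-C2-C8-C3 is 180° at the top of the barrier. On the edge where C7 faces N4, the closest contact at the top of the barrier is O5···N4 at 2.60 Å. At the top of the barrier, where C9 meets C3, H9···O6 is down to 1.90 Å. O6 faces the benzene ring there, so the guess that it would turn toward the pyridine-side hydrogen did not hold on this path. C2-C8 stays at 1.48 Å throughout. Barriers count from the starting minimum, in gas-phase electronic energy, except where stated. The calculation yields a barrier of 4.3 kcal/mol in electronic energy. The path was followed from a single initial conformer. The guess for the barrier in electronic energy, 4.5 kcal/mol, lay 0.2 kcal/mol too high. The potential was trained to match ωB97M-V in def2-TZVPD. Thermal terms bring you to 5.2 kcal/mol as the free energy of activation at 298 K (low modes after Grimme). How do the two ends compare? End minus start is 0.2 kcal/mol in electronic energy, too little to call one the lower. In free energy at 298 K the end lies at 0.1 kcal/mol against the start.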